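I start with the groups on the atoms that will react, in this drawing: `C[C:5]#[N+:3][CH-:8]/[C:2](C1CC1)=[N:1]/C>>C[c:5]1[n:3][cH:8][c:2](C2CC2)[n:1]1C`. The step drawn here, read from left to right, is a ring closure of a C-imidoyl nitrile ylide to an imidazole. The left side is a single open-chain molecule with two formal charges, plus on N3 and minus on C8. A methyl group sits on C5, the carbon at one end of the reacting chain, and a second methyl group sits on N1, at the other end. The cyclopropyl group sits on C2, right next to N1, and C8 bears one hydrogen. The right side is also a single molecule, a neutral imidazole with a five-membered ring. C5-N1 is the new bond, and it joins the two ends of the chain. No drawn bond breaks outright. The multiple bonds are redrawn instead: C5-N3 drops from a triple to a double bond, C2-N1 drops to a single bond, and C8-C2 rises to a double bond. The formal charges on N3 and C8 are gone on the product side. The two reaction energies told here are taken between the reactant and the product, each at its lowest located minimum, as the product side's energy less the reactant side's; in this class one molecule becomes another; a single level serves throughout, B3LYP-D3(BJ)/def2-SVP in the gas phase, for geometries and harmonic frequencies too. For this step the calculation gives a reaction energy of -63.1 kcal/mol in electronic energy and of -60.0 kcal/mol with zero-point energy: its correction is +3.1 kcal/mol. Zero-point energy is what vibrations hold even at absolute zero; the number of molecules stays the same, so no free motion is traded for vibration: the correction comes from vibrations that have grown stiffer or softer. Class aside, over 14,077 computed steps in which one molecule becomes another, none larger than 26 non-hydrogen atoms, the median correction is 0.0 kcal/mol, four in five from -0.9 kcal/mol to +1.8 kcal/mol; without a class to go by, the estimate is the electronic reaction energy itself, give or take 1.8 kcal/mol. In this class by itself 43 steps are counted: a median correction of +3.0 kcal/mol, with four in five from +2.7 kcal/mol to +3.3 kcal/mol; the step told here stands inside that range. The class's rule gives a further step's reaction energy with zero-point energy as its electronic reaction energy plus 3.0 kcal/mol, give or take 0.3 kcal/mol (how far that range reaches from its median); both margins are on the correction between the two kinds of energy, neither on the level's own error. Here the rule by the count of molecules leaves -63.1 kcal/mol as it stands, and the calculation gives -60.0 kcal/mol: a gap of 3.1 kcal/mol, outside that rule's margin of 1.8 kcal/mol. With the class known, -63.1 kcal/mol plus 3.0 kcal/mol comes to -60.1 kcal/mol, which leaves 0.1 kcal/mol to the computed -60.0 kcal/mol, inside the class's margin of 0.3 kcal/mol; on this step the class's rule is the closer of the two.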